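The ethyl member: `CCC(C)(C)[C:6]#[CH:4].C[S:3][OH:8]>>CCC(C)(C)[C:6](=[CH2:4])[S@:3](C)=[O:8]`

The methoxycarbonyloxy member: `COC(=O)OC(C)(C)[C:6]#[CH:4].C[S:3][OH:8]>>COC(=O)OC(C)(C)[C:6](=[CH2:4])[S@@:3](C)=[O:8]`

Read from left to right, both reactions drawn here are of one class: each is a syn addition of a sulfenic acid to an alkyne over five centres, giving the vinyl sulfoxide.

The two structures differ at one place: the ethyl member carries an ethyl group where the methoxycarbonyloxy member carries a methoxycarbonyloxy group, the latter attached through an oxygen atom. The rest of the two alkynes is identical. Each has a terminal triple bond between C4, which bears a hydrogen atom, and C6. C6 is bonded to an unlabelled carbon with two methyl groups, and that carbon also holds the changed group. The changed group is therefore attached one carbon away from C6, and none of its own bonds forms or breaks. The partner in both reactions is the same sulfenic acid, in which sulfur S3 bears a methyl group and the hydroxyl oxygen O8, whose hydrogen is H8. Two bonds form and one breaks: C4-H8 forms, C6-S3 forms, and O8-H8 breaks. C4-C6, a triple bond in the alkyne, is drawn as a double bond in the product. O8 stays on S3, and S3-O8, a single bond in the sulfenic acid, is drawn as a double bond in the product. In each vinyl sulfoxide, C4 is a methylene end, and C6 holds the sulfur with its methyl group and its oxygen.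

Every barrier below is an electronic energy in the gas phase; a barrier means, for both members, the height above the separated molecules; two barriers that lie 1.0 kcal/mol or less apart count as too close to call; both levels are asked on one set of geometries, optimised at B3LYP-D3(BJ)/def2-SVP.

At M06-2X/def2-TZVP the barrier is 13.6 kcal/mol for the ethyl member and 9.3 kcal/mol for the methoxycarbonyloxy member: the two lie 4.3 kcal/mol apart, and the methoxycarbonyloxy member has the lower barrier.

The ethyl member's barrier stands at 13.0 kcal/mol and the methoxycarbonyloxy member's at 8.8 kcal/mol at ωB97M-V/def2-TZVP; the gap is 4.2 kcal/mol, and the lower barrier is the methoxycarbonyloxy member's.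

From M06-2X/def2-TZVP to ωB97M-V/def2-TZVP the ethyl member's barrier moves by -0.6 kcal/mol and the methoxycarbonyloxy member's by -0.5 kcal/mol; the methoxycarbonyloxy member's barrier less the ethyl member's makes a gap of -4.3 kcal/mol before the change and of -4.2 kcal/mol after, a move of 0.1 kcal/mol.

Across 217 counted pairs of 172 reactions in this class, the median size of a barrier's move is 0.7 kcal/mol, that of a gap's move 0.2 kcal/mol; 0.4 kcal/mol or less holds for eight of ten gaps; counted over the 104 pairs whose gap is called at M06-2X/def2-TZVP: the same order at ωB97M-V/def2-TZVP in 95, the other order in none, too close to call in 9; the count holds this pair too.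

For a further pair of this class, the estimate of the gap at ωB97M-V/def2-TZVP is the gap at M06-2X/def2-TZVP, to within 0.4 kcal/mol in eight cases of ten; the barriers themselves move at least twice as far: 0.7 kcal/mol in the median against 0.2 kcal/mol; these numbers are on the change of level alone, not on how true either level is.

This pair's gap moves by 0.1 kcal/mol, within the 0.4 kcal/mol that eight of ten keep; the pair's order holds: the methoxycarbonyloxy member has the lower barrier at M06-2X/def2-TZVP and at ωB97M-V/def2-TZVP.

How often such an estimate holds was counted on some computed cases of the class; for further cases it may hold less often.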